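`OC[C:3]#[C:8][CH2:9][CH:1]=[O:6]`

Question: how high is the barrier of the step below, and by how much does that number differ from one level of theory to another?

In the reactant, the aldehyde carbon C1 bears H1 and O6 and is joined to the methylene carbon C9. C9 stands on the alkyne carbon C8, and the other alkyne carbon, C3, carries the hydroxymethyl group. As drawn, the step is `OC[C:3]#[C:8][CH2:9][CH:1]=[O:6]>>[O+:6]#[C-:1].OC[CH:3]=[C:8]=[CH2:9]`.

Reading the two sides against each other, H1 passes from C1 to C3: C3-H1 forms and C1-H1 breaks. C9-C1 breaks as well, and C1 departs with O6 as carbon monoxide. C1-O6 becomes the triple bond of that molecule. In the chain that stays behind, C3-C8 drops to a double bond and C8-C9 rises to a double bond, which gives the allene. At the saddle point, five of the six named atoms form a ring, and the C1-O6 bond, which also changes, lies outside it.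

The saddle point and the minima on both sides were optimised at B3LYP-D3(BJ)/def2-SVP; B3LYP/def2-SVP and M06-2X/def2-TZVP are single points on those geometries. Two questions are open. What barrier does each level give for this step, and which way and by how much does each single point shift it?

The level is B3LYP-D3(BJ)/def2-SVP in the gas phase and the energies are given in electronic energy, unless something else is named; a barrier is counted from the minimum at the reactant end of the path. For this saddle point the calculation finds a barrier in electronic energy above the minimum at the reactant end of the path at B3LYP-D3(BJ)/def2-SVP in the gas phase that comes to 43.5 kcal/mol. The first single point brings a barrier in electronic energy above the minimum at the reactant end of the path at B3LYP/def2-SVP//B3LYP-D3(BJ)/def2-SVP in the gas phase that comes to 44.5 kcal/mol. Next comes a barrier in electronic energy above the minimum at the reactant end of the path at M06-2X/def2-TZVP//B3LYP-D3(BJ)/def2-SVP in the gas phase that comes to 46.8 kcal/mol.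

What separates the two ends of the path? The optimised structures themselves carry a reaction energy of 1.2 kcal/mol in electronic energy between the minima at the two ends of the path at B3LYP-D3(BJ)/def2-SVP in the gas phase. The first single point brings a reaction energy of 1.2 kcal/mol in electronic energy between the minima at the two ends of the path at B3LYP/def2-SVP//B3LYP-D3(BJ)/def2-SVP in the gas phase. Next comes a reaction energy of -1.8 kcal/mol in electronic energy between the minima at the two ends of the path at M06-2X/def2-TZVP//B3LYP-D3(BJ)/def2-SVP in the gas phase.

Now the shifts against the level of the geometries, in the same order of levels. In electronic energy in the gas phase, the change from B3LYP-D3(BJ)/def2-SVP to B3LYP/def2-SVP//B3LYP-D3(BJ)/def2-SVP raises the barrier, counted from the minimum at the reactant end of the path, by 1.1 kcal/mol. For the remaining level, in electronic energy in the gas phase, the change from B3LYP-D3(BJ)/def2-SVP to M06-2X/def2-TZVP//B3LYP-D3(BJ)/def2-SVP raises the barrier, counted from the minimum at the reactant end of the path, by 3.3 kcal/mol.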